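Question: for the rearrangement `C[O:4][CH2:5][C@H:7](C)[O:9]O>>C[O:4][C@H:7](C)[CH2:5][O:9]O`, what would somebody who sees only the structures say about the barrier and the transition state, and what does the calculation give?

The forecaster could see the reactant `C[O:4][CH2:5][C@H:7](C)[O:9]O` and the product `C[O:4][C@H:7](C)[CH2:5][O:9]O`, the list of bonds that change, and the method that was to be used. It could see no energy, no length and no bond order. The drawn structures show this. In the reactant the methoxy oxygen O4 is bonded to the methylene carbon C5, and the hydroperoxy oxygen O9 is bonded to the neighbouring carbon C7, which also bears a methyl group. In the product the two oxygen groups have changed places. C7-O4 forms and C5-O9 forms, while C7-O9 breaks and C5-O4 breaks. The carbon chain and the oxygen-oxygen bond are drawn the same on both sides. The reacting atoms C5, C7, O4 and O9 make up a ring of four atoms at the transition state.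

The forecaster pictured a closed-shell exchange in which both oxygens would bridge the two carbons at once. It reasoned that oxygen should be a poor bridging atom in a neutral exchange of this kind. It thought that the lone pairs might help somewhat by supporting partial positive charge on the carbons. The forecaster argued that stretching two carbon-oxygen bonds at once in a four-centre core should be costly, and it expected a barrier beyond the reach of any thermal route. On the position of the saddle point, the forecaster reasoned that swapping the two oxygen groups between a primary and a secondary carbon should change the energy hardly at all. With so little driving force it expected the transition state to lie midway along the path. For the lengths, it expected both breaking bonds to be stretched to a like degree. The forecaster thought that the bond to the hydroperoxy oxygen would be the marginally longer one, since it judged that oxygen to be the weaker donor toward the carbons.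

Now the calculation, beginning with the geometry of the four-membered core. In the optimised reactant one finds C7-O9 measuring 1.42 Å at the reactant end of the path and C5-O4 measuring 1.41 Å. The bond from the secondary carbon to the hydroperoxy oxygen comes next: the saddle point has C7-O9 measuring 2.04 Å at the transition state. On this distance, the forecast of 1.99 Å for C7-O9 is 0.05 Å shorter than the calculated value and counts as a hit. The other breaking bond joins the methylene carbon to the methoxy oxygen, and the same structure shows C5-O4 measuring 1.86 Å. The forecast of 1.95 Å for C5-O4 is 0.09 Å longer than the calculated value and counts as a hit. The two new contacts complete the ring, with C7-O4 measuring 1.93 Å and C5-O9 measuring 1.99 Å.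

How far has each bond come at this point? A word on terms: by bond order is meant the Wiberg bond order in the IAO basis, by charge the IAO charge, at B3LYP-D3(BJ)/def2-SVP. For the breaking pair, the bond order of C7-O9 at the transition state, 0.30, is smaller than that of C5-O4, 0.44. For the forming pair, the bond order of C7-O4 at the transition state, 0.39, and that of C5-O9, 0.35, are about the same. Across the whole ring, the four forming and breaking bonds have made 50% of their change in bond order on average at the transition state. As to where the saddle point lies on the path, the blind forecast that the transition state would be central holds: the transition state is central.

What remains is the energy. By convention, energies are given in electronic energy at ωB97M-V/def2-TZVP//B3LYP-D3(BJ)/def2-SVP in the gas phase, unless something else is named, and a barrier is counted from the minimum at the reactant end of the path. Between the two isomers the computed result is a reaction energy of -0.3 kcal/mol in electronic energy between the minima at the two ends of the path at ωB97M-V/def2-TZVP//B3LYP-D3(BJ)/def2-SVP in the gas phase. The height of the saddle point was evaluated with three functionals on one set of structures. One of them yields an 80.2 kcal/mol barrier in electronic energy above the minimum at the reactant end of the path at B3LYP-D3(BJ)/def2-SVP in the gas phase. A second yields an 89.2 kcal/mol barrier in electronic energy above the minimum at the reactant end of the path at M06-2X/def2-TZVP//B3LYP-D3(BJ)/def2-SVP in the gas phase. The third, the reference of this answer, yields an 83.4 kcal/mol barrier in electronic energy above the minimum at the reactant end of the path at ωB97M-V/def2-TZVP//B3LYP-D3(BJ)/def2-SVP in the gas phase. Against that value, the blind forecast of 58.0 kcal/mol for the barrier in electronic energy above the minimum at the reactant end of the path at ωB97M-V/def2-TZVP//B3LYP-D3(BJ)/def2-SVP in the gas phase lies 25.4 kcal/mol under the calculated value.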